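`CC[NH:2][NH:9][CH2:3][CH2:8]C`

Notes to self, start with the ring: five atoms make it up at the saddle point, C3, C8, H2, N2 and N9, in this reaction: `CC[NH:2][NH:9][CH2:3][CH2:8]C>>CC/[N:2]=[NH+:9]\[CH2-:3].C[CH3:8]`. The steps of one class all share one pattern of changing bonds between the same elements; in this step a carbon-hydrogen bond forms, a carbon-carbon bond breaks, a hydrogen-nitrogen bond breaks and a nitrogen-nitrogen single bond becomes a double bond; the members are steps that start from one molecule, taken from a public data set and computed anew. Membership goes by the changing bonds and by which of them share an atom, not by what else the molecule bears; the largest member has 10 non-hydrogen atoms. Now this step, atom by atom. The reactant `C[CH2:8][CH2:3][NH:9][NH:2]CC` is an open-chain hydrazine, and its two nitrogens, N2 and N9, are joined by one bond. N2 bears an unlabelled ethyl group and the hydrogen H2. N9 bears a hydrogen of its own and a propyl chain, whose first two carbons are C3 and C8; a methyl group ends the chain on C8. Nothing else is attached, and the molecule carries no formal charge. In the step, the C3-C8 bond breaks, which splits the propyl chain between its first and second carbons. The N2-H2 bond breaks too, C8-H2 forms, and N9-N2 rises to a double bond. One molecule gives two. C8 now bears the former H2 in place of C3, and with its methyl group it is ethane, `CC`. The other product, `[CH2-:3]/[NH+:9]=[N:2]\CC`, is new in its charges: N9 carries a formal positive charge and keeps its hydrogen, C3 is a methylene end with a formal negative charge, and N2 bears the ethyl group and no hydrogen. B3LYP-D3(BJ)/def2-SVP for energies, geometries and harmonic frequencies alike, an ideal gas at 298.15 K and 1 atm; in this class one molecule passes through the saddle point, and barriers count from the minimum at the reactant end of the path. A Gibbs free energy of activation adds to the electronic barrier the changes in zero-point energy, thermal enthalpy and, times minus the temperature, entropy. In free energy the barrier of this step reads 66.5 kcal/mol, in electronic energy 72.0 kcal/mol: they differ by the correction, -5.5 kcal/mol. By itself the entropy term is -0.4 kcal/mol: on one molecule's way to the saddle point, translation and nearly all rotation stay as they were. Four in five of 51 counted steps of the class show a correction from -6.5 kcal/mol to -4.6 kcal/mol, median -5.5 kcal/mol; this step's correction lies inside that range. A margin of 1.0 kcal/mol around the electronic barrier less 5.5 kcal/mol took in at least four in five of these steps: keep it for a further step. Here: 72.0 kcal/mol less 5.5 kcal/mol leaves 66.5 kcal/mol, against 66.5 kcal/mol computed: 0.0 kcal/mol apart, inside the margin.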